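What has to happen to the bonds in `FC(F)(F)O[C:8](/[CH:9]=[CH:6]/CCCC[CH:7]=[CH2:5])=[CH2:3]>>FC(F)(F)O[C:8]1=[CH:9][C@H:6]2CCCC[C@@H:7]2[CH2:5][CH2:3]1`?

Two bonds have to be made, C6-C7 and C3-C5, and no atom leaves its partner. As drawn, from left to right, this step is an intramolecular Diels-Alder reaction.

Take the left side of the arrow. The reactant is one open chain. At one end it carries C3, a terminal methylene carbon double-bonded to C8. C8 holds the oxygen of the trifluoromethoxy group and is singly bonded to C9, and C9 is double-bonded to C6; C3, C8, C9 and C6 are the four carbons of the diene. From C6 a tether of four methylene groups runs to C7, and C7 is double-bonded to C5, the terminal methylene carbon at the other end of the chain. The C7-C5 double bond is the partner of the diene within the same molecule.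

On the right of the arrow stands one molecule with two rings. C6-C7 closes a six-membered ring with the four tether carbons. C3-C5 closes another six-membered ring, made up of C3, C8, C9, C6, C7 and C5. The two rings share C6-C7. C8-C3, C6-C9 and C7-C5 each drop to a single bond, and C9-C8 rises to a double bond. In the product, C3 and C5 are methylene carbons joined to each other, C9 carries one hydrogen, and C8 carries the trifluoromethoxy oxygen. C6 and C7 each carry one hydrogen and are stereocentres, with their configurations given in the drawing.

One set of geometries, optimised at B3LYP-D3(BJ)/def2-SVP, serves both levels; the energies are electronic, in the gas phase; by reaction energy is meant the difference between the reactant and the product, each at its lowest located minimum. For this step the calculation gives a reaction energy of -43.3 kcal/mol at B3LYP-D3(BJ)/def2-SVP and of -45.1 kcal/mol at ωB97M-V/def2-TZVP, a shift of -1.8 kcal/mol. Over 360 counted steps of this class, the shift has a median of -3.7 kcal/mol, eight of ten from -4.9 kcal/mol to -2.0 kcal/mol; this step, one of those counted, lies over that span. Given a further step of the class, take 3.7 kcal/mol off its reaction energy at B3LYP-D3(BJ)/def2-SVP to estimate the one at ωB97M-V/def2-TZVP, allowing 1.7 kcal/mol, as far as that span reaches from the median; the margin is on the shift between the two levels alone, not on how accurate either level is. Applied to this step, the rule turns -43.3 kcal/mol into -47.0 kcal/mol (less 3.7 kcal/mol); the value computed at ωB97M-V/def2-TZVP is -45.1 kcal/mol, a gap of 1.9 kcal/mol, outside the margin.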